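Exam question: for the step `O=[C:1]1[CH:3]=[C:5](C(F)(F)F)[C@@H:2]1Cl>>O=[C:1]=[CH:3]/[C:5](C(F)(F)F)=[CH:2]/Cl`, how high is the barrier, how long is C1-C2 at the transition state, and where on the path does that transition state lie?

Seeing only the structures, the forecaster pictured a transition state with the ring partly opened and the conjugation of the product only partly formed. As drawn, from left to right, this step is an electrocyclic ring opening of a cyclobutenone to a vinylketene. The reactant is a four-membered ring that carries a carbonyl oxygen, a chlorine and a trifluoromethyl group. The oxygen stands on C1, the chlorine on C2 and the trifluoromethyl group on C5, and C3 bears one hydrogen. C1-C2 breaks. The drawn product shows the rest: C1-C3 rises to a double bond, C5-C2 rises to a double bond and C3-C5 drops to a single bond. Only one bond breaks and none forms as drawn.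

The forecaster reasoned that the substituents should matter mainly through what rotates at the transition state. The chlorine on C2 should rotate outward and thereby avoid repulsion between its lone pairs and the orbital developing on C2. Its lone pair might also donate slightly into the breaking framework, and that should lower the barrier relative to the unsubstituted ring. The trifluoromethyl group on C5 was thought to change the barrier only slightly. The carbonyl at C1 should make the opening feasible at all, with the ketene end expected to be a reasonably stable terminus. The forecaster assumed that the two ends of the path should lie close in energy, so the transition state should be central. From that central picture the forecaster inferred a stretched C1-C2 at the transition state. The forecaster reasoned that the barrier should lie a little below that of the unsubstituted ring, and it expected the outward chlorine to be the cause.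

The calculation takes over from here. The path runs in one stage, and its saddle point has a single imaginary frequency of 587i cm-1. The breaking bond begins as C1-C2 at 1.57 Å at the reactant end of the path and reaches C1-C2 at 2.10 Å at the transition state. The forecast of 2.08 Å for C1-C2 is 0.02 Å shorter than the calculated value and counts as a hit.

Next comes the question of how far the bonds have come. The charges are IAO charges and the bond orders are of Wiberg's kind, in the IAO basis, at B3LYP-D3(BJ)/def2-SVP. For the bond that breaks the calculation shows a C1-C2 bond order of 0.41 at the transition state, and C1-C2 has made 57% of its change in bond order. The other three changing bonds carry a C1-C3 bond order of 1.30, a C5-C2 bond order of 1.29 and a C3-C5 bond order of 1.43. As for the place of the saddle point on the path, the blind forecast that the transition state would be central holds: this is a central transition state.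

At one end of the breaking bond the calculation has 0.38 e on C1 at the reactant end of the path against 0.40 e on C1 at the transition state. At the other end stand -0.15 e on C2 at the reactant end of the path and -0.23 e on C2 at the transition state.

Energies come last. What follows is electronic energy with zero-point energy at ωB97M-V/def2-TZVP on geometries from B3LYP-D3(BJ)/def2-SVP in the gas phase wherever nothing else is named, with each barrier counted from the minimum at the reactant end of the path. For the step as a whole the calculation gives a reaction energy in electronic energy with zero-point energy between the minima at the two ends of the path at ωB97M-V/def2-TZVP//B3LYP-D3(BJ)/def2-SVP in the gas phase that comes to -2.1 kcal/mol. On the way from reactant to product stands a 24.1 kcal/mol barrier in electronic energy with zero-point energy above the minimum at the reactant end of the path at ωB97M-V/def2-TZVP//B3LYP-D3(BJ)/def2-SVP in the gas phase. The blind forecast of 27.0 kcal/mol for the barrier in electronic energy with zero-point energy above the minimum at the reactant end of the path at ωB97M-V/def2-TZVP//B3LYP-D3(BJ)/def2-SVP in the gas phase lies 2.9 kcal/mol over the calculated value.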